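How high is the barrier of this rearrangement, `Fc1cc(F)cc([C@H:4]([CH2:7][CH:3]=[CH2:9])[CH:1]=[CH2:6])c1>>Fc1cc(F)cc(/[CH:4]=[CH:1]/[CH2:6][CH2:9][CH:3]=[CH2:7])c1`, and does that figure carry over to other surroundings?

Start with the ring in which the bonds change: at the saddle point the reacting atoms form a ring of six, a chair, and going around it you meet C4, C7, C3, C9, C6 and C1. Now look at those atoms in the reactant, where they make an open chain. C4 is the branching carbon. It carries the difluorophenyl group and one hydrogen, and it holds two arms. One arm is a vinyl group, with C1 double-bonded to the terminal methylene C6. The other arm is an allyl group: the methylene C7 is joined to C3, and C3 is double-bonded to the terminal methylene C9. Read along the chain, that gives C6, C1, C4, C7, C3, C9, with a double bond near each end and a single bond, C7-C4, in the middle.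

Now compare the two sides of the arrow. C9-C6 forms, joining the two ends of the chain. C7-C4 breaks. C3-C7 rises to a double bond while C9-C3 drops to a single bond, and C4-C1 rises to a double bond while C1-C6 drops to a single bond. The product is therefore another open chain, running from the difluorophenyl group on C4 through C1, C6, C9 and C3 to the terminal methylene C7. C4 is a stereocentre in the reactant and is no longer one in the product, where the C4-C1 double bond is drawn trans.

No structure was relaxed in a solvent: each number there rests on single points at the gas-phase geometries and is set against the gas phase; energies are electronic, at B3LYP-D3(BJ)/def2-SVP, the barrier counted from the minimum at the reactant end of the path; 0.5 kcal/mol or less counts as about the same. For the passage through the chair, the calculation finds a barrier of 27.3 kcal/mol in the gas phase. Acetonitrile raises the barrier by 0.5 kcal/mol in the conductor-like model and raises it by 0.1 kcal/mol in SMD: both count as about the same as in the gas phase. Toluene raises the barrier by 0.3 kcal/mol in the conductor-like model and lowers it by 0.2 kcal/mol in SMD: both count as about the same as in the gas phase. In the conductor-like model the barrier comes out about the same in acetonitrile and in toluene: 0.2 kcal/mol apart. The charges are IAO charges. The labelled atoms are C4, C7, C3, C9, C6 and C1 as drawn: C9-C6 forms, C7-C4 breaks, C3-C7 and C4-C1 rise to double bonds, and C9-C3 and C1-C6 drop to single bonds. The labelled atoms bear about as much charge, whatever its sign, at the transition state as at the reactant end of the path. Of every 100 steps computed alike whose labelled atoms bear about as much charge, signs aside, at the transition state, acetonitrile in the conductor-like model lowers the barrier in 51, leaves it about the same in 33 and raises it in 16: this step is one of the 33 with about the same barrier; in SMD acetonitrile leaves this step's barrier about the same. With the geometries unchanged, a better level, ωB97M-V/def2-TZVP, gives this step a gas-phase barrier of 34.8 kcal/mol.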